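Question: for the fragmentation `O=[C:1]1[O:5]N[C:7](=O)[CH2:9]1>>O=[C:1]=[CH2:9].O=[C:7]1N[O:5]1`, how high is the barrier, how long are the changing bonds at the saddle point, and where on the path does the saddle point lie?

The forecaster could see the drawn structures, the list of bonds that change, and the method to be used; it could see no energy, no length and no bond order. The structures say the following. The reactant `O=[C:7]1[CH2:9][C:1](=O)[O:5]N1` is a ring of five atoms. In it O5 stands between the carbonyl carbon C1 and the nitrogen, and the methylene carbon C9 joins C1 to the second carbonyl carbon C7. To reach the products, C1-O5 breaks, C9-C7 breaks, and C7-O5 forms. The new bond closes a ring of three atoms made of C7, the nitrogen and O5, which is `O=C1NO1`. C1, its carbonyl oxygen and C9 leave as `C=C=O`.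

The forecaster reasoned that both products would be costly species: a small ring with a carbonyl carbon and a weak nitrogen-oxygen bond, and a cumulene. It thought that the five-membered reactant would have nothing to release on opening, so that the reaction should run strongly uphill. The forecaster argued that the carbon-carbon bond to be cut should be a strong one, since C9, which in fact bears the C1 carbonyl group, was mistakenly thought to carry no stabilising substituent. From this the forecaster concluded that the barrier should lie above that of ordinary pericyclic fragmentations. It reasoned that a step so far uphill should have a late transition state. The forecaster pictured the forming bond as already contracted toward a single bond there, and it pictured the breaking carbon-carbon bond as stretched beyond its reactant length.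

Now the calculation, beginning with geometry. The reacting atoms C1, O5, C7 and C9 form a ring of four atoms at the saddle point. The bond to be made ends as C7-O5 at 1.32 Å at the product end of the path. The optimised saddle point has C7-O5 at 1.63 Å at the transition state. On this distance, the forecast of 1.95 Å for C7-O5 is 0.32 Å longer than the calculated value. The carbon-carbon bond starts from C9-C7 at 1.52 Å at the reactant end of the path, and the saddle point shows C9-C7 at 2.00 Å at the transition state. The forecast of 2.10 Å for C9-C7 is 0.10 Å longer than the calculated value and counts as a hit. The third bond goes from C1-O5 at 1.38 Å at the reactant end of the path to C1-O5 at 2.26 Å at the transition state.

The energy comes next, and its convention must be fixed: energies are given in electronic energy at ωB97M-V/def2-TZVP//B3LYP-D3(BJ)/def2-SVP in the gas phase, unless something else is named, and a barrier is counted from the minimum at the reactant end of the path. The products are reached with a reaction energy of 58.0 kcal/mol in electronic energy between the minima at the two ends of the path at ωB97M-V/def2-TZVP//B3LYP-D3(BJ)/def2-SVP in the gas phase. The climb to the saddle point is a barrier in electronic energy above the minimum at the reactant end of the path at ωB97M-V/def2-TZVP//B3LYP-D3(BJ)/def2-SVP in the gas phase that comes to 92.7 kcal/mol. For this height, the blind forecast of 60.0 kcal/mol for the barrier in electronic energy above the minimum at the reactant end of the path at ωB97M-V/def2-TZVP//B3LYP-D3(BJ)/def2-SVP in the gas phase lies 32.7 kcal/mol under the calculated value.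

What remains is the place of the saddle point on the path, which is read from bond orders; the bond orders are of Wiberg's kind, in the IAO basis and the charges are IAO charges, at B3LYP-D3(BJ)/def2-SVP. The path has a single stage. Bond by bond, C1-O5 has made 87% of its change in bond order at the transition state, while C9-C7 has made 57% of its change in bond order and C7-O5 has made 50% of its change in bond order. The three forming and breaking bonds have made 64% of their change in bond order on average. As to position, the blind forecast that the transition state would be late holds: the transition state is late.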